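`CC[C@:3]1(c2cccc([N+](=O)[O-])c2)[CH2:7][C:4](=O)[O:9]1>>CC[C:3](c1cccc([N+](=O)[O-])c1)=[CH2:7].O=[C:4]=[O:9]`

`CC[C@@:3]1(C2CC2)[CH2:7][C:4](=O)[O:9]1>>CC[C:3](C1CC1)=[CH2:7].O=[C:4]=[O:9]`

Each of the two reactions drawn here, read from left to right, is a loss of carbon dioxide from a beta-lactone ([2+2] cycloreversion to an alkene).

The core of the molecule is the same in both reactions. Each starting material is built on a four-membered ring of three carbons and one oxygen. In the 3-nitrophenyl member and the cyclopropyl member alike, C3 is bonded to the ring oxygen O9 and to the methylene carbon C7, C7 is bonded to the carbonyl carbon C4, and C4 is bonded to O9. C4 also carries a carbonyl oxygen outside the ring, and C3 carries an ethyl group.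

Two ring bonds break, C7-C4 and C3-O9, and no bond forms between atoms that were apart. C7-C3 rises to a double bond, and O9-C4 rises to a double bond.

The one group that is changed sits on C3, directly on an atom that loses a bond. In the 3-nitrophenyl member, C3 holds a benzene ring through one ring carbon, and the nitro group stands at the meta position of that ring. In the cyclopropyl member, C3 holds a cyclopropane ring through one ring carbon.

Each reaction gives two products. C4, O9 and the carbonyl oxygen leave as carbon dioxide. The other product is an alkene with a methylene end at C7, while C3 keeps the ethyl group and the changed group.

The barriers are told at B3LYP-D3(BJ)/def2-SVP, in the gas phase, all of them; each structure is optimised at B3LYP-D3(BJ)/def2-SVP, and the harmonic frequencies are computed on it at the same level; a gap is called only where it is larger than 1.0 kcal/mol; the two barriers have one kind of zero: the reactant at its lowest located minimum; the zero-point-corrected energy is the electronic energy plus the zero-point energy of the harmonic vibrations.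

For the 3-nitrophenyl member the barrier in electronic energy is 34.1 kcal/mol, for the cyclopropyl member it is 31.4 kcal/mol: the cyclopropyl member has the lower one, by 2.7 kcal/mol.

The 3-nitrophenyl member's barrier stands at 31.9 kcal/mol and the cyclopropyl member's at 29.1 kcal/mol in the zero-point-corrected energy; between the two lies a gap of 2.8 kcal/mol, the cyclopropyl member being the lower.

Between electronic energy and the zero-point-corrected energy the two barriers move by -2.2 kcal/mol (the 3-nitrophenyl member) and -2.3 kcal/mol (the cyclopropyl member); the cyclopropyl member's barrier less the 3-nitrophenyl member's makes a gap of -2.7 kcal/mol before the change and of -2.8 kcal/mol after, a move of 0.1 kcal/mol.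

Among 196 counted pairs that 106 reactions of the class form, the same change of the kind of energy moves a barrier by 2.5 kcal/mol in the median and a pair's gap by 0.2 kcal/mol, sizes without sign; eight of ten gaps move by 0.3 kcal/mol or less; among the 151 pairs with a called gap in electronic energy the order is the same in the zero-point-corrected energy for 145, the other way round for none and too close to call for 6; this pair is one of those counted.

If a further pair of this class is in question, the gap in the zero-point-corrected energy is estimated as the gap in electronic energy, plus or minus 0.3 kcal/mol in eight cases of ten; a barrier by itself moves by 2.5 kcal/mol in the median, at least twice as far as a gap (0.2 kcal/mol); how true the harmonic treatment is lies outside these numbers.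

Here the gap moves by 0.1 kcal/mol and so lies within the 0.3 kcal/mol that eight of ten keep; the pair's order holds: the cyclopropyl member has the lower barrier in electronic energy and in the zero-point-corrected energy.

How often such an estimate holds was counted on some computed cases of the class; for further cases it may hold less often.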